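`O=[N+]([O-])c1cccc(C[C:1]#[CH:7])c1.Cl[B:2](Cl)[Cl:5]>>O=[N+]([O-])c1cccc(C/[C:1](=[CH:7]/[Cl:5])[B:2](Cl)Cl)c1`

`Fc1c(F)c(F)c(C[C:1]#[CH:7])c(F)c1F.Cl[B:2](Cl)[Cl:5]>>Fc1c(F)c(F)c(C/[C:1](=[CH:7]/[Cl:5])[B:2](Cl)Cl)c(F)c1F`

Read from left to right, both reactions drawn here are of one class: each is a haloboration of an alkyne, boron and the halogen adding to one side over four centres.

One group is changed between the 3-nitrophenyl member and the pentafluorophenyl member: the ring at the end of the alkyne's side chain. In the 3-nitrophenyl member it is a benzene ring with a nitro group meta to the side chain. In the pentafluorophenyl member, all five remaining ring positions carry fluorine.

The rest of the drawing is common to both. The alkyne is terminal: C7 carries the alkyne hydrogen, and C1 carries a methylene group that links it to the ring. The other molecule is boron trichloride, with three chlorines on B2, one of them labelled Cl5.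

In both reactions, C1-B2 forms, C7-Cl5 forms and B2-Cl5 breaks. That makes two new bonds and one broken bond. C1-C7 is a triple bond in the alkyne and a double bond in the product.

The changed ring stands on no reacting atom and next to none, because the methylene carbon lies between the ring and C1. The nitro group and the fluorines are further off still.

Each product is a chloroalkene. C1 carries the methylene group and a boron with two chlorines left on it, and C7 carries Cl5 and its hydrogen. As drawn, B2 and Cl5 stand on the same side of the double bond.

The barriers are given at B3LYP-D3(BJ)/def2-SVP, in the gas phase, all of them; a barrier means, for both members, the height above the separated molecules; both kinds of energy rest on the geometries computed at B3LYP-D3(BJ)/def2-SVP, and the harmonic frequencies are computed there too; two barriers that lie 1.0 kcal/mol or less apart count as too close to call; a free energy here means 298.15 K and an ideal gas at 1 atm for every molecule; at the saddle point the two molecules move as one: of two molecules' translation and rotation only one molecule's is left, and the free energy counts that loss where the electronic energy does not.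

The barriers in electronic energy are 12.8 kcal/mol for the 3-nitrophenyl member and 12.5 kcal/mol for the pentafluorophenyl member; with 0.3 kcal/mol between the two, the barriers are too close to call.

In free energy the calculation gives 26.8 kcal/mol for the 3-nitrophenyl member and 24.9 kcal/mol for the pentafluorophenyl member, a gap of 1.9 kcal/mol with the pentafluorophenyl member as the lower.

From electronic energy to free energy the 3-nitrophenyl member's barrier moves by +14.0 kcal/mol and the pentafluorophenyl member's by +12.4 kcal/mol; the gap, the pentafluorophenyl member's barrier less the 3-nitrophenyl member's, goes from -0.3 kcal/mol to -1.9 kcal/mol: a move of 1.6 kcal/mol.

Taking the counted pairs of the class together, 52 pairs of 61 reactions, the median size of a barrier's move is 12.6 kcal/mol, that of a gap's move 0.5 kcal/mol; 1.0 kcal/mol or less is the move of eight gaps in ten; of the 36 pairs whose gap is called in electronic energy, the order in free energy is the same in 34, the reverse in none and too close to call in 2; the class's count takes in this pair too.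

With a further pair of the class in view, take the gap in electronic energy as the estimate of the gap in free energy, usually to within 1.0 kcal/mol; a barrier by itself moves by 12.6 kcal/mol in the median, at least twice as far as a gap (0.5 kcal/mol); the 1.0 kcal/mol comes from the spread of the gaps' moves and says nothing of the error of the harmonic treatment.

This pair's own move of the gap, 1.6 kcal/mol, lies beyond the 1.0 kcal/mol that covers eight cases of ten; and an order that cannot be called in electronic energy is called in free energy: the lower barrier is the pentafluorophenyl member's.

How often such an estimate holds was counted on some computed cases of the class; for further cases it may hold less often.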